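In `C[C:3](C)=[CH:4]C(=O)C(F)(F)F` the carbon C3 carries two methyl groups, and its double-bond partner C4 carries one hydrogen and a trifluoroacetyl group. The other partner, nitrous oxide, `[N-:9]=[N+:6]=[O:5]`, is a chain of three atoms, O5, N6 and N9, drawn with a formal positive charge on N6 and a formal negative charge on N9. The two ends of that chain can meet the two alkene carbons in two ways, and each way closes a five-membered ring.

The trifluoroacetyl-bearing carbon at oxygen path is drawn as `[N-:9]=[N+:6]=[O:5].C[C:3](C)=[CH:4]C(=O)C(F)(F)F>>C[C:3]1(C)[N:9]=[N:6][O:5][C@H:4]1C(=O)C(F)(F)F`: O5-C4 forms and N9-C3 forms. The trifluoroacetyl-bearing carbon at nitrogen path is drawn as `[N-:9]=[N+:6]=[O:5].C[C:3](C)=[CH:4]C(=O)C(F)(F)F>>C[C:3]1(C)[O:5][N:6]=[N:9][C@@H:4]1C(=O)C(F)(F)F`: O5-C3 forms and N9-C4 forms. In either product C3-C4 drops to a single bond and O5-N6 drops to a single bond. The carbon with the two methyl groups ends up bonded to nitrogen in one product and to oxygen in the other.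

The forecaster reasoned that the trifluoroacetyl group would leave C3 as the carbon a nucleophile attacks and C4 as the carbon an electrophile attacks. Nitrous oxide was thought to have its nucleophilic end at N9 and a poorer donor end at O5, a premise that is probably mistaken, as the oxygen is usually taken to be its nucleophilic end. The forecaster argued that the better donor should bond to the better acceptor, which on that premise would pair N9 with C3 and O5 with C4. The opposite pairing was thought to be a mismatch that would raise the barrier. The forecaster expected that the trifluoroacetyl-bearing carbon at oxygen path would have the lower barrier, and that a gap of its own estimate would separate the two paths.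

Unless the sentence names something else, read every energy as electronic energy at ωB97M-V/def2-TZVP on geometries from B3LYP-D3(BJ)/def2-SVP in the gas phase and every barrier as measured from the separated molecules. The blind forecast that the trifluoroacetyl-bearing carbon at oxygen path would have the lower barrier does not hold: the barrier in electronic energy above the separated molecules at ωB97M-V/def2-TZVP//B3LYP-D3(BJ)/def2-SVP in the gas phase on the trifluoroacetyl-bearing carbon at oxygen path, 33.2 kcal/mol, is higher than that on the trifluoroacetyl-bearing carbon at nitrogen path, 29.0 kcal/mol. On the size of the gap, the blind forecast of 3.0 kcal/mol for the gap by which the trifluoroacetyl-bearing carbon at oxygen path would lie below the other, both barriers taken in electronic energy above the separated molecules at ωB97M-V/def2-TZVP//B3LYP-D3(BJ)/def2-SVP in the gas phase, came out 7.2 kcal/mol too large.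

What do the two saddle points look like? In each, the reacting atoms form a ring of five atoms, and the carbonyl group on C4 is s-cis. Bond orders are Wiberg bond orders in the IAO basis, at B3LYP-D3(BJ)/def2-SVP. One saddle point shows O5-C4 at 2.09 Å and N9-C3 at 1.87 Å at the transition state of the trifluoroacetyl-bearing carbon at oxygen path. Of its bond orders, on average the two forming bonds stand at 44% of their change in bond order. Between the two new bonds, N9-C3 is further along than O5-C4 at the transition state of the trifluoroacetyl-bearing carbon at oxygen path, and the structure has a synchronicity of 0.79 at the transition state of the trifluoroacetyl-bearing carbon at oxygen path.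

Its counterpart shows O5-C3 at 1.97 Å and N9-C4 at 2.04 Å at the transition state of the trifluoroacetyl-bearing carbon at nitrogen path. For this structure, on average the two forming bonds stand at 44% of their change in bond order. Here N9-C4 and O5-C3 are about equally far along at the transition state of the trifluoroacetyl-bearing carbon at nitrogen path, and the structure has a synchronicity of 0.99 at the transition state of the trifluoroacetyl-bearing carbon at nitrogen path.

With both structures in view, the barriers can be set side by side: the barrier in electronic energy above the separated molecules at ωB97M-V/def2-TZVP//B3LYP-D3(BJ)/def2-SVP in the gas phase of the trifluoroacetyl-bearing carbon at nitrogen path lies 4.2 kcal/mol below that of the trifluoroacetyl-bearing carbon at oxygen path. The trifluoroacetyl-bearing carbon at nitrogen path is favoured over the trifluoroacetyl-bearing carbon at oxygen path, of the paths computed.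

How far along the path does each saddle point stand? The transition state is central in both paths, and the mean share of their change in bond order that the two forming bonds have made at the transition state of the trifluoroacetyl-bearing carbon at oxygen path, 44%, and that at the transition state of the trifluoroacetyl-bearing carbon at nitrogen path, 44%, are about the same. The next question concerns the balance between the two new bonds, and here the synchronicity at the transition state of the trifluoroacetyl-bearing carbon at nitrogen path, 0.99, is larger than that at the transition state of the trifluoroacetyl-bearing carbon at oxygen path, 0.79.

Turning to the two products, the reaction energy in electronic energy between the separate, relaxed molecules of the two sides at ωB97M-V/def2-TZVP//B3LYP-D3(BJ)/def2-SVP in the gas phase on the trifluoroacetyl-bearing carbon at oxygen path, -6.2 kcal/mol, and that on the trifluoroacetyl-bearing carbon at nitrogen path, -5.6 kcal/mol, are about the same. A second pair of barriers remains to be placed beside the gap above: the barrier in electronic energy above the separated molecules at B3LYP-D3(BJ)/def2-SVP in the gas phase on the trifluoroacetyl-bearing carbon at oxygen path, 28.4 kcal/mol, is higher than that on the trifluoroacetyl-bearing carbon at nitrogen path, 24.9 kcal/mol.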